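I start at the reactant end, with every bond still as drawn. One partner is `OC[OH:5]`. It has a methylene carbon between two hydroxyl groups, and one of those groups carries my label, O5; I call its hydrogen H5. The other partner is `[H]/[N:9]=[N:7]\N`. There N9 bears a hydrogen and is double-bonded to N7, and N7 holds an amino group. The product is `N[N:7]([NH2:9])[O:5]CO`.

I list the changes. O5-H5 breaks. N9-H5 forms. N7-O5 forms. The double bond N7-N9 drops to a single bond. So the hydroxyl group adds across the nitrogen-nitrogen double bond, the hydrogen going to N9 and the oxygen to N7. The reacting atoms O5, H5, N9 and N7 form a ring of four atoms at the transition state.

Now my questions. Where on the path does the transition state lie? How high is it? Does the oxygen reach N7 while the hydrogen moves, or does one change wait for the other?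

I need my conventions settled. For energies: unless something else is named, an energy here is an electronic energy at B3LYP-D3(BJ)/def2-SVP in the gas phase, and a barrier is counted from the complex of the two partners. For the bonds: the charges are IAO charges and the bond orders are of Wiberg's kind, in the IAO basis.

I go to the start of the stretch and look at the four reacting atoms. How close is H5 to N9, and how close is O5 to N7? In the computed path, 2% into the stretch of the path in which the bonds change, the electronic energy at B3LYP-D3(BJ)/def2-SVP in the gas phase stands at 16.6 kcal/mol above the complex of the two partners; N9-H5 is 1.92 Å long (bond order 0.06), N7-O5 is 2.47 Å long (0.02), O5-H5 is 0.97 Å long (0.80).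

Next I want the top of the path. What do I look at there? The hydrogen between its two neighbours, and the gap between O5 and N7. As for the place, the transition state lies at 35% of the stretch of the path in which the bonds change. At that place the optimised structure tells me where each atom stands: 35% into the stretch of the path in which the bonds change, the electronic energy at B3LYP-D3(BJ)/def2-SVP in the gas phase stands at 52.7 kcal/mol above the complex of the two partners; N9-H5 is 1.07 Å long (bond order 0.72), N7-O5 is 2.23 Å long (0.30), O5-H5 is 1.66 Å long (0.16).

That point carries the height. The calculation finds a barrier of 52.7 kcal/mol in electronic energy above the complex of the two partners at B3LYP-D3(BJ)/def2-SVP in the gas phase. A second treatment on the same geometry yields a barrier of 56.6 kcal/mol in electronic energy above the complex of the two partners at ωB97M-V/def2-TZVP//B3LYP-D3(BJ)/def2-SVP in the gas phase.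

Now the sequence. I take the hydrogen's new bond and the oxygen's new bond as a pair. Along the path N9-H5 changes before N7-O5. I take the breaking bond and the oxygen's new bond as the other pair. Along the path N7-O5 lags behind O5-H5. I can pin the oxygen's bond to a place: N7-O5 reaches half of its change at 54% of the stretch of the path in which the bonds change.

One thing remains. I walk to the product end of the stretch and look at the same three bonds once again. How long is the link from O5 to N7 there, and where is H5 with respect to O5? At the end, 100% into the stretch of the path in which the bonds change, the electronic energy at B3LYP-D3(BJ)/def2-SVP in the gas phase stands at 36.2 kcal/mol above the complex of the two partners; N9-H5 is 1.02 Å long (bond order 0.91), N7-O5 is 1.66 Å long (0.72), O5-H5 is 2.45 Å long (0.00).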